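The forecaster could see the drawn structures, the bonds that change, the level and the medium; it could see no number of the calculation. The reactant `CN(C)[C:9](=[CH2:3])[NH:7][CH:6](O)[CH3:1]` carries a hydroxyl group on C6 and a dimethylamino group on C9. C6 is bonded to the methyl carbon C1, which holds H1, and to N7. N7 is bonded to C9, and C9 is doubly bonded to the methylene carbon C3. The products are `O[CH:6]=[CH2:1]` and `[H]/[N:7]=[C:9](\N(C)C)[CH3:3]`. To get there, C1-H1 breaks, C3-H1 forms and C6-N7 breaks. In the drawings C6-C1 rises to a double bond, N7-C9 rises to a double bond, and C9-C3 drops to a single bond. The reacting atoms H1, C1, C6, N7, C9 and C3 close a ring of six atoms at the transition state.

From this picture the forecaster reasoned toward a barrier. It reasoned that the hydroxyl group on C6 would support positive character growing at C6 as the bond to nitrogen lengthens. The forecaster argued that the dimethylamino group would make C3 a good acceptor for the migrating hydrogen, and that it would also support the new double bond to N7. The forecaster concluded that both ends of the ring would be polarised in a complementary way, so the barrier should lie below that of an all-carbon analogue. For the geometry, the forecaster thought that a hydrogen passing between two carbons in such a ring should be placed fairly symmetrically, so C1-H1 should be stretched to an intermediate length. The forecaster expected C6-N7 to be considerably extended as the heavier bond that breaks with donor help. Since it judged breaking and forming comparably advanced and the reaction close to thermoneutral, the transition state should sit near the middle of the path.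

The geometry comes before the energies. In the optimised reactant the methyl group has C1-H1 measuring 1.10 Å at the reactant end of the path, and the saddle point has C1-H1 measuring 1.39 Å at the transition state. The forecast of 1.35 Å for C1-H1 is 0.04 Å shorter than the calculated value and counts as a hit. On the other side of the hydrogen, C3-H1 at the transition state, 1.43 Å, is longer than C1-H1, 1.39 Å. The link between the two fragments starts with C6-N7 measuring 1.46 Å at the reactant end of the path and reaches C6-N7 measuring 2.03 Å at the transition state. On this bond, the forecast of 1.95 Å for C6-N7 is 0.08 Å shorter than the calculated value and counts as a hit. The saddle point has a single imaginary frequency of 1469i cm-1. Within that mode, of the stretching of the three forming and breaking bonds in the imaginary mode, C1-H1 makes up 50%, and of the stretching of the three forming and breaking bonds in the imaginary mode, C6-N7 makes up 1%.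

How far each bond has come is a matter of bond orders; the bond orders are of Wiberg's kind, in the IAO basis and the charges are IAO charges, at B3LYP-D3(BJ)/def2-SVP. By that count C1-H1 stands at 51% of its change in bond order at the transition state, and C3-H1 stands at 46% of its change in bond order. For the bond to nitrogen, C6-N7 stands at 58% of its change in bond order. On average the three forming and breaking bonds stand at 52% of their change in bond order. Along the path itself, the path runs in one stage. As to the place of the saddle point, the blind forecast that the transition state would be central holds: the transition state is central.

The energies need a convention: unless something else is named, an energy here is an electronic energy at ωB97M-V/def2-TZVP on geometries from B3LYP-D3(BJ)/def2-SVP in the gas phase, and a barrier is counted from the minimum at the reactant end of the path. Between the two ends the calculation finds a reaction energy in electronic energy between the minima at the two ends of the path at ωB97M-V/def2-TZVP//B3LYP-D3(BJ)/def2-SVP in the gas phase that comes to -2.8 kcal/mol. The geometry level itself yields a barrier in electronic energy above the minimum at the reactant end of the path at B3LYP-D3(BJ)/def2-SVP in the gas phase that comes to 45.7 kcal/mol. A second functional has a barrier in electronic energy above the minimum at the reactant end of the path at M06-2X/def2-TZVP//B3LYP-D3(BJ)/def2-SVP in the gas phase that comes to 52.0 kcal/mol. The reference level returns a barrier in electronic energy above the minimum at the reactant end of the path at ωB97M-V/def2-TZVP//B3LYP-D3(BJ)/def2-SVP in the gas phase that comes to 51.9 kcal/mol. The blind forecast of 38.0 kcal/mol for the barrier in electronic energy above the minimum at the reactant end of the path at ωB97M-V/def2-TZVP//B3LYP-D3(BJ)/def2-SVP in the gas phase lies 13.9 kcal/mol under the calculated value.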